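In `C[c:11]1[n:7][n:2][cH:3][n:10][n:8]1` the six-membered ring holds four nitrogens and two carbons; C11 carries a methyl group and C3 carries only its hydrogen. In `[CH2:9]=[C:1](C)S(C)(=O)=O` the double bond joins C1 and C9: C1 carries a methyl group and the methylsulfonyl group, and C9 is a bare methylene end. The whole step, with labels, for later lookup: `C[c:11]1[n:7][n:2][cH:3][n:10][n:8]1.CS(=O)(=O)[C:1](C)=[CH2:9]>>CS(=O)(=O)[C@:1]1(C)[C@:11]2(C)[N:7]=[N:2][C@@H:3]([N:10]=[N:8]2)[CH2:9]1`. Two bonds form, C11-C1 and C3-C9. C1-C9 drops to a single bond. N7-N2 rises to a double bond, and N8-N10 rises to a double bond. In `C[C@:1]1(S(C)(=O)=O)[CH2:9][C@H:3]2[N:2]=[N:7][C@:11]1(C)[N:8]=[N:10]2` the atoms C11 and C3 are bridgeheads, linked by three bridges: the two nitrogen pairs, and the pair C1 and C9.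

The saddle point and the minima on both sides were optimised at B3LYP-D3(BJ)/def2-SVP, and every other level here is a single point on those structures. Things to pin down: how high is the barrier at each level, what is the reaction energy there, and how far does each barrier sit from the one at the geometry's own level?

Barriers are counted from the separated molecules; unless something else is named they are given in electronic energy, in the gas phase, at B3LYP-D3(BJ)/def2-SVP. The starting number for this saddle point is a barrier of 11.0 kcal/mol in electronic energy above the separated molecules at B3LYP-D3(BJ)/def2-SVP in the gas phase. The step closes with a -23.4 kcal/mol reaction energy in electronic energy between the separate, relaxed molecules of the two sides at B3LYP-D3(BJ)/def2-SVP in the gas phase.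

What happens once the dispersion term is taken away, on the same basis set? That leaves a barrier of 24.7 kcal/mol in electronic energy above the separated molecules at B3LYP/def2-SVP//B3LYP-D3(BJ)/def2-SVP in the gas phase. The reaction energy comes out as a -9.7 kcal/mol reaction energy in electronic energy between the separate, relaxed molecules of the two sides at B3LYP/def2-SVP//B3LYP-D3(BJ)/def2-SVP in the gas phase. At B3LYP-D3(BJ)/def2-SVP, in electronic energy, the D3(BJ) dispersion term lowers the barrier, counted from the separated molecules, by 13.7 kcal/mol.

Now a different functional. The calculation has a barrier of 14.5 kcal/mol in electronic energy above the separated molecules at M06-2X/6-311+G(d,p)//B3LYP-D3(BJ)/def2-SVP in the gas phase. For the whole step there is a -25.2 kcal/mol reaction energy in electronic energy between the separate, relaxed molecules of the two sides at M06-2X/6-311+G(d,p)//B3LYP-D3(BJ)/def2-SVP in the gas phase. Against the geometry's own level: in electronic energy in the gas phase, the change from B3LYP-D3(BJ)/def2-SVP to M06-2X/6-311+G(d,p)//B3LYP-D3(BJ)/def2-SVP raises the barrier, counted from the separated molecules, by 3.5 kcal/mol.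

What about the same functional on the other basis set? Here the saddle point stands at a barrier of 18.3 kcal/mol in electronic energy above the separated molecules at M06-2X/def2-TZVP//B3LYP-D3(BJ)/def2-SVP in the gas phase. The two sides of the step are set apart by a -20.2 kcal/mol reaction energy in electronic energy between the separate, relaxed molecules of the two sides at M06-2X/def2-TZVP//B3LYP-D3(BJ)/def2-SVP in the gas phase. Again the shift: in electronic energy in the gas phase, the change from B3LYP-D3(BJ)/def2-SVP to M06-2X/def2-TZVP//B3LYP-D3(BJ)/def2-SVP raises the barrier, counted from the separated molecules, by 7.3 kcal/mol.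

One functional remains on my list. It gives a barrier of 17.4 kcal/mol in electronic energy above the separated molecules at ωB97X-D/6-311+G(d,p)//B3LYP-D3(BJ)/def2-SVP in the gas phase. The step ends with a -23.5 kcal/mol reaction energy in electronic energy between the separate, relaxed molecules of the two sides at ωB97X-D/6-311+G(d,p)//B3LYP-D3(BJ)/def2-SVP in the gas phase. Finally, the shift for this one: in electronic energy in the gas phase, the change from B3LYP-D3(BJ)/def2-SVP to ωB97X-D/6-311+G(d,p)//B3LYP-D3(BJ)/def2-SVP raises the barrier, counted from the separated molecules, by 6.4 kcal/mol.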